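Question: for the step `C/[C:2](C1OCCO1)=[S+:8]\[O-:3].C[C:4]#[CH:5]>>C[C@@:2]1(C2OCCO2)[S:8][O:3][C:4](C)=[CH:5]1`, how high is the barrier and what does the transition state look like?

The forecaster could see the structures, the bonds that change, the level and the medium, but it could see no number of the calculation. The step drawn here, read from left to right, is a 1,3-dipolar cycloaddition of a sulfine (a thiocarbonyl oxide) to an alkyne. Partner A is `C/[C:2](=[S+:8]\[O-:3])C1OCCO1`, which bears C2, O3 and S8, and partner B is `[CH:5]#[C:4]C`, which bears C4 and C5.

In partner A, C2 carries a methyl group and a dioxolane ring and is double-bonded to S8. S8 bears the formal positive charge. O3, bonded to S8, bears the formal negative charge. In partner B, C4 carries a methyl group, C5 carries a hydrogen, and the two are joined by a triple bond. Two bonds form, C2-C5 and O3-C4. C2-S8 drops to a single bond, and the triple bond between C4 and C5 becomes the double bond of the product. The product ring has five atoms: C2, S8, O3, C4 and C5.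

The forecaster pictured partner A as a three-atom dipole running from C2 through S8 to O3. The forecaster reasoned that C2 should carry the electrophilic character, with the positively charged sulfur next to it. It reasoned that C5 would be the more nucleophilic end of partner B. It argued that the methyl group on C4 should stabilise positive charge at that carbon, and that O3 would then capture it. The forecaster expected C2-C5 to be the shorter of the two forming bonds at the transition state. The forecaster judged sulfines to be fairly stabilised dipoles and alkynes to be reluctant partners that must bend. It inferred a figure for the barrier from those two traits. The forecaster reasoned that a strongly exothermic ring closure should pull the transition state toward the reactant side. It argued that asynchrony should work against that pull. It concluded that the transition state would be central.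

Four questions now go to the calculation: the two distances, the barrier and the position of the transition state.

The calculation finds a transition state with a single imaginary frequency of 420i cm-1, and the path runs in one stage. What do the closing atoms look like there? At the carbon end of the new ring, the optimised structure has C2-C5 at 2.12 Å at the transition state, and the forecast of 2.15 Å for C2-C5 was 0.03 Å too long, which counts as a hit. At the oxygen end it has O3-C4 at 2.31 Å; the forecast of 2.40 Å for O3-C4 was 0.09 Å too long, which counts as a hit. For scale, the path ends with C2-C5 at 1.51 Å at the product end of the path and O3-C4 at 1.36 Å.

Energies come next. Energies are given in electronic energy at ωB97M-V/def2-TZVP//B3LYP-D3(BJ)/def2-SVP in the gas phase, unless something else is named, and a barrier is counted from the separated molecules. Which pair of frontier orbitals lies closest? Partner A has the HOMO of partner A at -6.6 eV at B3LYP-D3(BJ)/def2-SVP and the LUMO of partner A at -2.0 eV at B3LYP-D3(BJ)/def2-SVP. Partner B has the HOMO of partner B at -7.3 eV at B3LYP-D3(BJ)/def2-SVP and the LUMO of partner B at 1.3 eV at B3LYP-D3(BJ)/def2-SVP. Of the two pairings, the gap from the HOMO of partner B to the LUMO of partner A at B3LYP-D3(BJ)/def2-SVP, 5.3 eV, is smaller than the gap from the HOMO of partner A to the LUMO of partner B at B3LYP-D3(BJ)/def2-SVP, 7.9 eV.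

What does it take to bring the partners into position? The cost on one side is 16.7 kcal/mol of electronic energy to distort partner A into its transition-state shape at B3LYP-D3(BJ)/def2-SVP in the gas phase. On the other side it is 9.3 kcal/mol of electronic energy to distort partner B into its transition-state shape at B3LYP-D3(BJ)/def2-SVP in the gas phase. Against these costs stands an electronic interaction energy of -12.0 kcal/mol between the two distorted partners at the transition state at B3LYP-D3(BJ)/def2-SVP in the gas phase.

A first figure for the climb is a 13.9 kcal/mol barrier in electronic energy above the separated molecules at B3LYP-D3(BJ)/def2-SVP in the gas phase. Next comes a 24.0 kcal/mol barrier in electronic energy above the separated molecules at ωB97M-V/def2-TZVP//B3LYP-D3(BJ)/def2-SVP in the gas phase; the blind forecast of 24.0 kcal/mol for the barrier in electronic energy above the separated molecules at ωB97M-V/def2-TZVP//B3LYP-D3(BJ)/def2-SVP in the gas phase was exactly right, which counts as a hit. The reaction as a whole comes to a -53.5 kcal/mol reaction energy in electronic energy between the separate, relaxed molecules of the two sides at ωB97M-V/def2-TZVP//B3LYP-D3(BJ)/def2-SVP in the gas phase.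

The last question concerns the bonds themselves. Bond orders are Wiberg bond orders in the IAO basis, at B3LYP-D3(BJ)/def2-SVP. The forming bonds have a C2-C5 bond order of 0.39 at the transition state and an O3-C4 bond order of 0.25. The remaining ring bonds show a C2-S8 bond order of 1.26, a C5-C4 bond order of 2.46 and an S8-O3 bond order of 1.16. Along the path C2-C5 changes before O3-C4. C2-C5 has made 39% of its change in bond order at the transition state, and O3-C4 has made 23% of its change in bond order. The two forming bonds have made 31% of their change in bond order on average. As to the position on the path, the blind forecast that the transition state would be central does not hold: the transition state is early.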